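How high is the barrier for this shuffle of carbon bonds, and what does its transition state look like?

Let us begin with what the forecaster had in front of it. It could see the two structures, the bonds that change, the level and the medium, and it could see no number of the calculation. Partner A is `C=[CH:2][CH:1]=O`, which bears C1 and C2, and partner B is `C/[CH:7]=[CH:5]\N`, which bears C5 and C7. In partner A, C1 is the formyl carbon and C2 is the vinyl carbon joined to it. In partner B, C5 carries the amino group, C7 carries the methyl group, and the two are joined by a double bond. In the product, C5-C2 and C7-C1 are new bonds, C1-C2 is lost, and C5-C7 drops to a single bond. The reacting atoms C1, C2, C5 and C7 form a ring of four atoms at the transition state.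

From that drawing the forecaster reasoned that the step could not run as a clean pericyclic path and would have to lean on charge separation. It expected the amino group to push electron density into C5 and the formyl group to stabilise the negative charge building as C1-C2 stretched. The forecaster reasoned that breaking one carbon-carbon single bond while forming two others in one motion would carry a cost, with no solvent around to stabilise the separated charges. The forecaster judged that the barrier should lie above that of a simple conjugate addition and below that of a fully forbidden process.

For the geometry, the forecaster expected C1-C2 to stretch past a normal single bond and to stop short of breaking. The forecaster reasoned that C7-C1 would still be long at the transition state, since that bond should be made last in the electron flow. The forecaster concluded that the transition state would sit midway between reactants and product.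

Now to the calculation, and let us take the height first. Energies are given in electronic energy at ωB97M-V/def2-TZVP//B3LYP-D3(BJ)/def2-SVP in the gas phase, unless something else is named, and a barrier is counted from the complex of the two partners. One figure for the height is a 44.8 kcal/mol barrier in electronic energy above the separated molecules at B3LYP-D3(BJ)/def2-SVP in the gas phase. The main figure is a 51.1 kcal/mol barrier in electronic energy above the complex of the two partners at ωB97M-V/def2-TZVP//B3LYP-D3(BJ)/def2-SVP in the gas phase. The blind forecast of 32.0 kcal/mol for the barrier in electronic energy above the complex of the two partners at ωB97M-V/def2-TZVP//B3LYP-D3(BJ)/def2-SVP in the gas phase lies 19.1 kcal/mol under the calculated value. The step closes with a reaction energy of -14.1 kcal/mol in electronic energy between the minima at the two ends of the path at ωB97M-V/def2-TZVP//B3LYP-D3(BJ)/def2-SVP in the gas phase. The saddle point carries a single imaginary frequency of 565i cm-1, and the path runs in one stage.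

Now the two partners at that saddle point. The electronic distortion energy of partner A at B3LYP-D3(BJ)/def2-SVP in the gas phase, 55.1 kcal/mol, is larger than that of partner B, 29.9 kcal/mol. Between them stands an electronic interaction energy of -40.1 kcal/mol between the two distorted partners at the transition state at B3LYP-D3(BJ)/def2-SVP in the gas phase. The frontier orbitals come next. The gap from the HOMO of partner A to the LUMO of partner B at B3LYP-D3(BJ)/def2-SVP, 8.4 eV, is larger than the gap from the HOMO of partner B to the LUMO of partner A at B3LYP-D3(BJ)/def2-SVP, 3.2 eV.

Let us walk around the ring, bond by bond. The new bond C7-C1 ends at a C7-C1 distance of 1.52 Å at the product end of the path, and the optimised structure has a C7-C1 distance of 1.58 Å at the transition state. The forecast of 2.20 Å for C7-C1 is 0.62 Å longer than the calculated value. Then comes C1-C2, which runs from a C1-C2 distance of 1.48 Å at the reactant end of the path to a C1-C2 distance of 1.80 Å at the transition state. The forecast of 2.05 Å for C1-C2 is 0.25 Å longer than the calculated value. The remaining new bond, C5-C2, ends at a C5-C2 distance of 1.51 Å at the product end of the path, and the saddle point has a C5-C2 distance of 2.13 Å at the transition state.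

That leaves your second question, the look of the transition state. The bond orders are of Wiberg's kind, in the IAO basis and the charges are IAO charges, at B3LYP-D3(BJ)/def2-SVP. C7-C1 has made 87% of its change in bond order at the transition state, and C1-C2 has made 43% of its change in bond order. C5-C2 has made 33% of its change in bond order. The forecast that C7-C1 would be made last does not hold: that bond is well ahead of C5-C2. The three forming and breaking bonds have made 54% of their change in bond order on average. The blind forecast that the transition state would be central holds: this is a central transition state.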